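`CC[N+:5](=[CH2:2])[O-:7].C[C:6]#[CH:3]>>CC[N:5]1[CH2:2][C:6](C)=[CH:3][O:7]1`

`COC(=O)C[N+:5](=[CH2:2])[O-:7].C[C:6]#[CH:3]>>COC(=O)C[N:5]1[CH2:2][C:6](C)=[CH:3][O:7]1`

One class holds both reactions shown: taken from left to right as drawn, either one is a 1,3-dipolar cycloaddition of a nitrone to an alkyne.

One group is all that separates the two drawings: N5 carries an ethyl group in the ethyl member and a (methoxycarbonyl)methyl group in the (methoxycarbonyl)methyl member. The left-hand side of each reaction holds two separate molecules. One is the nitrone, where N5 bears a positive formal charge, holds a double bond to the methylene carbon C2 and is joined to O7, which bears a negative formal charge. The other is the alkyne, with a triple bond between C6 and C3 and a methyl group on C6. The right-hand side of each reaction holds one uncharged molecule with a five-membered ring of N5, C2, C6, C3 and O7. Two bonds are new on the right-hand side: C2-C6 and O7-C3. C2-N5 drops to a single bond, and C6-C3 drops to a double bond. On both sides of both reactions, the changed group stands directly on N5, an atom whose bond to C2 changes. In the (methoxycarbonyl)methyl group, a methylene carbon joins N5, and the ester carbon stands two bonds from N5.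

Reactants and products keep the structures optimised at B3LYP-D3(BJ)/def2-SVP, at whichever level their energy is computed; only the level changes; the reaction energies stay electronic and in the gas phase; two reaction energies within 1.0 kcal/mol of each other are too close to call; otherwise the more negative one is named as the lower; one definition serves both members: right-hand side less left-hand side, taken between the separate, relaxed molecules of the two sides.

At M06-2X/def2-TZVP, -45.8 kcal/mol is computed as the reaction energy of the ethyl member, -49.5 kcal/mol as that of the (methoxycarbonyl)methyl member; the (methoxycarbonyl)methyl member's reaction energy is the lower of the two, by 3.7 kcal/mol.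

The ethyl member's reaction energy at ωB97M-V/def2-TZVP amounts to -48.0 kcal/mol, the (methoxycarbonyl)methyl member's to -51.3 kcal/mol; the two differ by 3.3 kcal/mol, with the (methoxycarbonyl)methyl member the lower.

On paper, the (methoxycarbonyl)methyl member's reaction forwards and the ethyl member's backwards add up to an exchange, whose energy is the (methoxycarbonyl)methyl member's reaction energy less the ethyl member's.

From M06-2X/def2-TZVP to ωB97M-V/def2-TZVP, -2.2 kcal/mol is the shift of the ethyl member's reaction energy and -1.8 kcal/mol that of the (methoxycarbonyl)methyl member's; the difference reads -3.7 kcal/mol at M06-2X/def2-TZVP and -3.3 kcal/mol at ωB97M-V/def2-TZVP and so changes by 0.4 kcal/mol.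

For 293 pairs from 297 reactions of the class, a pair's difference changes by a median of 0.3 kcal/mol, against 2.7 kcal/mol for a reaction energy alone, both as sizes; in eight pairs out of ten the change is 0.6 kcal/mol or less; for the 196 pairs that can be ranked at M06-2X/def2-TZVP, the ranking at ωB97M-V/def2-TZVP is the same in 183, reversed in none and too close to call in 13; this pair was itself counted.

On a further pair from this class, the difference at M06-2X/def2-TZVP is kept as the estimate at ωB97M-V/def2-TZVP, with 0.6 kcal/mol either way covering eight cases out of ten; of the 196 ranked pairs the ranking survives in 183; single reaction energies are shifted at least twice as much, 2.7 kcal/mol against 0.3 kcal/mol in the median; the counts compare one setting with the other and give no verdict on either level.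

This pair's own difference changes by 0.4 kcal/mol between the two settings, within the rule's 0.6 kcal/mol; at M06-2X/def2-TZVP as at ωB97M-V/def2-TZVP, the lower reaction energy belongs to the (methoxycarbonyl)methyl member.

How often such an estimate holds was counted on some computed cases of the class; for further cases it may hold less often.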